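Look at what sits on the reacting atoms in `C/[N:6]=[N+:2](\C)[N-:7]C(=O)C(F)(F)F.CC[C:3]#[CH:4]>>CC[C:3]1=[CH:4][N:6](C)[N:2](C)[N:7]1C(=O)C(F)(F)F`. The step drawn here, read from left to right, is a 1,3-dipolar cycloaddition of an azimine to an alkyne.

What do you find on the left, in the nitrogen chain? It runs N6, N2, N7, with a double bond between N6 and N2 and a single bond between N2 and N7. N6 carries a methyl group. N2 bears the formal positive charge and carries a second methyl group. N7 bears the formal negative charge, and its substituent is a trifluoroacetyl group: a carbonyl carbon joined to a trifluoromethyl group.

Now the partner. In the alkyne, a triple bond joins C3 and C4. C3 carries an ethyl group, and C4 carries one hydrogen.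

And on the right? You have one molecule, `CC[C:3]1=[CH:4][N:6](C)[N:2](C)[N:7]1C(=O)C(F)(F)F`, with a ring of five atoms: C3, C4, N6, N2 and N7.

Which bonds are new? N6-C4 forms, which ties the methyl-bearing end of the chain to the hydrogen-bearing carbon. N7-C3 forms as well, and it ties the trifluoroacetyl-bearing end to the ethyl-bearing carbon.

Which bonds are gone? As drawn, no bond between two atoms breaks. N6-N2 drops to a single bond, and C4-C3 drops to a double bond.

What has happened to the formal charges? The product is drawn with none, and each of the three nitrogens has three single bonds.

By reaction energy is meant the difference between the separate, relaxed molecules of the two sides; one set of geometries, optimised at B3LYP-D3(BJ)/def2-SVP, serves both levels; the comparison is of electronic energies in the gas phase. This step's reaction energy is -59.9 kcal/mol at M06-2X/def2-TZVP and -62.7 kcal/mol at ωB97M-V/def2-TZVP: a shift of -2.8 kcal/mol. In this class, with 413 steps counted, shifts run from -3.7 kcal/mol to -1.8 kcal/mol in eight cases of ten, with a median of -2.8 kcal/mol; this step, one of those counted, lies inside that span. Given a further step of the class, take 2.8 kcal/mol off its reaction energy at M06-2X/def2-TZVP to estimate the one at ωB97M-V/def2-TZVP, give or take 1.0 kcal/mol (how far the span above reaches from its median); what the margin covers is the shift's spread among the counted steps, not the error of either level. Worked on this step, -59.9 kcal/mol less 2.8 kcal/mol makes -62.7 kcal/mol: the value at ωB97M-V/def2-TZVP, to the tenth.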